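Student: In `C[C:2]#[N+:8][O-:9].N#CC/[N:3]=[CH:4]/c1ccccc1>>C[C:2]1=[N:8][O:9][C@@H:4](c2ccccc2)[N:3]1CC#N`, which bonds have to be made and broken, and what does each molecule look like on either side?

Tutor: Two bonds have to be made, C2-N3 and O9-C4. As drawn, from left to right, this step is a 1,3-dipolar cycloaddition of a nitrile oxide to an imine.

Take the left side one molecule at a time. The nitrile oxide `C[C:2]#[N+:8][O-:9]` has a methyl group on C2 and a triple bond from C2 to N8. N8 carries the formal positive charge, and O9, bonded to N8 alone, carries the formal negative charge. The imine `N#CC/[N:3]=[CH:4]/c1ccccc1` has a double bond between N3 and C4. N3 bears a cyanomethyl group, a methylene carbon with a cyano group on it, and C4 bears one hydrogen and a phenyl ring.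

The right side is a single molecule, `C[C:2]1=[N:8][O:9][C@@H:4](c2ccccc2)[N:3]1CC#N`, built on a five-membered ring of C2, N3, C4, O9 and N8. As for breaking, the drawing shows no pair of atoms losing its last link. C2-N8 goes from a triple to a double bond, and N3-C4 drops to a single bond.

Now go through the reacting atoms in the product. C2 has three neighbours: the methyl carbon, N8 and N3. N3 is bonded to three carbons, C2, C4 and the methylene carbon of the cyanomethyl group, and bears no hydrogen. C4 has four different neighbours, namely hydrogen, the phenyl ring, N3 and O9, and the drawing gives this centre one defined configuration. N8 and O9 carry no formal charge in the ring.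

The comparison is of electronic energies in the gas phase; the geometries come from B3LYP-D3(BJ)/def2-SVP and stay the same at both levels; reaction energies are differences between the separate, relaxed molecules of the two sides. The reaction energy of this step is -26.0 kcal/mol at B3LYP/def2-SVP, -36.5 kcal/mol at B3LYP-D3(BJ)/def2-SVP; the shift is -10.5 kcal/mol. In this class, with 74 steps counted, the shift has its median at -7.3 kcal/mol; -8.3 kcal/mol to -5.7 kcal/mol holds eight of ten; this step is among those counted and lies under that span. With a further step of this class in hand, take 7.3 kcal/mol off its reaction energy at B3LYP/def2-SVP to estimate the one at B3LYP-D3(BJ)/def2-SVP, allowing 1.6 kcal/mol, that span's farthest reach from its median; the margin tells how well the one level can stand in for the other in this class, not how accurate either is. Applied to this step, the rule turns -26.0 kcal/mol into -33.3 kcal/mol (less 7.3 kcal/mol); at B3LYP-D3(BJ)/def2-SVP the calculation gives -36.5 kcal/mol, 3.2 kcal/mol away, outside the margin.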